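Start with the structures as drawn. The methyl member is `CCOC=O` and the formyl member is `O=CCOC=O`. Both are formate esters, and the labelled reaction of the methyl member is `C[CH2:5][O:6][CH:7]=[O:9]>>[O+:9]#[C-:7].C[CH:5]=[O:6].[H][H]`. The group that varies sits directly on C5, an atom that gives up a bond to hydrogen in the step. C5 carries H5 and is joined to O6. O6 is joined to C7, and C7 carries H7 and the carbonyl oxygen O9. To get to the products, C5-H5 breaks, C7-H7 breaks and O6-C7 breaks, while H5-H7 forms. What leaves is dihydrogen, carbon monoxide and an aldehyde built on C5 and O6. Five of the six named atoms form a ring at the transition state, and O9 stays outside it.

The forecaster pictured H5 leaving C5 with hydride character. It reasoned that C5 would be left short of electrons while its double bond to O6 develops. A methyl group was expected to feed electron density to C5 and to make H5 a readier hydride. The forecaster thought a formyl group would pull density away and work against that motion. It therefore expected the methyl member to have the lower barrier, and it judged that the effect would be inductive in kind.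

For the energies, barriers are counted from the minimum at the reactant end of the path; unless something else is named they are given in electronic energy, in the gas phase, at ωB97M-V/def2-TZVP//B3LYP-D3(BJ)/def2-SVP. On the ranking of the pair, the blind forecast that the methyl member would have the lower barrier holds: the barrier in electronic energy above the minimum at the reactant end of the path at ωB97M-V/def2-TZVP//B3LYP-D3(BJ)/def2-SVP in the gas phase for the formyl member, 73.4 kcal/mol, is higher than that for the methyl member, 72.2 kcal/mol. As for the size of the difference, the blind forecast of 3.0 kcal/mol for the gap by which the methyl member would lie below the other, both barriers taken in electronic energy above the minimum at the reactant end of the path at ωB97M-V/def2-TZVP//B3LYP-D3(BJ)/def2-SVP in the gas phase, came out 1.8 kcal/mol too large, which counts as a hit. Going from one member to the other, the barrier in electronic energy above the minimum at the reactant end of the path at ωB97M-V/def2-TZVP//B3LYP-D3(BJ)/def2-SVP in the gas phase of the formyl member lies 1.2 kcal/mol above that of the methyl member.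

Now to the two transition states. A word on terms: by bond order is meant the Wiberg bond order in the IAO basis, by charge the IAO charge, at B3LYP-D3(BJ)/def2-SVP. In position on the path, the transition state is late in both members. Among the breaking bonds, C7-H7, C5-H5 and O6-C7 are about equally far along at the transition state of the methyl member. In the other ester, C7-H7 and O6-C7 are about equally far along at the transition state of the formyl member. Across the pair, the two members are about the same in the mean share of their change in bond order that the four forming and breaking bonds have made, the charge on H7, the charge on H5 and the synchronicity, all at the transition state.

The charges on the heavy atoms of the ring are where the two part. The varied group stands on C5, and there the charge on C5 at the transition state of the methyl member, 0.17 e, is more positive than that at the transition state of the formyl member, 0.11 e. At the carbon that leaves as carbon monoxide, the charge on C7 at the transition state of the formyl member, 0.29 e, is more positive than that at the transition state of the methyl member, 0.26 e. At the oxygen between them, the charge on O6 at the transition state of the formyl member, -0.37 e, is more positive than that at the transition state of the methyl member, -0.41 e. For the end of the step, the reaction energy in electronic energy between the minima at the two ends of the path at ωB97M-V/def2-TZVP//B3LYP-D3(BJ)/def2-SVP in the gas phase for the methyl member, 31.8 kcal/mol, is lower than that for the formyl member, 39.2 kcal/mol.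

Which of these charges goes along with the barrier in this pair?

In this pair the lower barrier in electronic energy above the minimum at the reactant end of the path at ωB97M-V/def2-TZVP//B3LYP-D3(BJ)/def2-SVP in the gas phase goes with the more negative charge on O6 at the transition state.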